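Take `COc1ccc([C:1]2=[CH:7][C:3](=O)[C@H:8]2C#N)cc1>>COc1ccc(/[C:1]([CH:7]=[C:3]=O)=[CH:8]\C#N)cc1` and ask which bonds have to be made and broken. The step drawn here, read from left to right, is an electrocyclic ring opening of a cyclobutenone to a vinylketene.

What do you have on the left? You have a four-membered ring of C1, C7, C3 and C8. C1 and C7 share the double bond of that ring. C3 is the carbonyl carbon, and its oxygen stands outside the ring. C8 is the saturated ring carbon: it bears one hydrogen and the cyano group, and it is a stereocentre. C1 bears the para-methoxyphenyl group, and C7 bears one hydrogen.

Which bond is lost? C3-C8 breaks, and that opens the ring. Does any new pair of atoms become bonded? No: each remaining change lies between atoms that are already neighbours. Follow the chain from C3 to C8. C3-C7 rises to a double bond. C7-C1 drops to a single bond. C1-C8 rises to a double bond.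

What is new on the right? The four-membered ring is gone, and you now have an open chain. C3 bears two double bonds, one to C7 and one to its oxygen, and this is the ketene end of the molecule. C8 is no longer a stereocentre: it is now an alkene carbon with its hydrogen and its cyano group. As drawn, the para-methoxyphenyl group on C1 and the cyano group on C8 stand cis to each other across the new double bond. What about the atoms themselves? You can count them on both sides: the product is an isomer of the reactant, and the para-methoxyphenyl and cyano groups stay intact.

In this class one molecule passes through the saddle point; level, geometries and harmonic frequencies: B3LYP-D3(BJ)/def2-SVP; an ideal gas, 298.15 K, 1 atm; barriers count from the minimum at the reactant end of the path. Added here are the changes in zero-point energy and thermal enthalpy and the entropy term, which is minus the temperature times the change in entropy. 17.5 kcal/mol in electronic energy, 16.2 kcal/mol in free energy: a correction of -1.3 kcal/mol. Over 96 counted reactions of the class: a median of -1.4 kcal/mol, -2.0 kcal/mol to -1.0 kcal/mol for four in five; here it lies inside that range. A margin of 0.6 kcal/mol around the electronic barrier less 1.4 kcal/mol took in at least four in five of these reactions: keep it for a further reaction. What the median correction gives here, 16.1 kcal/mol, misses the computed 16.2 kcal/mol by 0.1 kcal/mol: inside the margin.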